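Notes to self, starting from the drawing: `C[C:9](=[O:3])[N:6](C)[SiH2:1]c1cccc([N+](=O)[O-])c1>>C/[C:9]([O:3][SiH2:1]c1cccc([N+](=O)[O-])c1)=[N:6]\C`. N6 carries a methyl group, the carbonyl carbon C9 and the silicon Si1. C9 also bears a methyl group and is double-bonded to O3. Si1 carries two hydrogens and an aryl ring with a nitro group. Reading the two sides against each other, Si1-N6 breaks and Si1-O3 forms in the same step. N6-C9 rises to a double bond and C9-O3 drops to a single bond.

As drawn, from left to right, this step is a 1,3-shift of a silyl group from nitrogen to oxygen.

The forecaster reasoned that silicon would readily expand its coordination while bridging N6 and O3. The forecaster expected the two hydrogens and the nitroaryl ring to make the silicon more electrophilic and easier to approach. The forecaster expected the methyl group on N6 to encourage migration as well. For the energy of the step, the forecaster reasoned that the new silicon-oxygen bond would be stronger than the lost silicon-nitrogen bond. The forecaster expected the nitroaryl silicon to favour the oxygen-bound product further. The forecaster thought the amide stabilization given up would offset part of that gain. The forecaster concluded that the product should lie below the reactant.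

Before any number, I want the question clear: how high is the saddle point, and which number do I mean by that? For these notes, unless the sentence names something else, read every energy as electronic energy at ωB97M-V/def2-TZVP on geometries from B3LYP-D3(BJ)/def2-SVP in the gas phase and every barrier as measured from the reactant at its lowest located minimum. The calculation arrives at a barrier that comes to 11.4 kcal/mol above the reactant at its lowest located minimum, in electronic energy at ωB97M-V/def2-TZVP//B3LYP-D3(BJ)/def2-SVP in the gas phase. The blind forecast of 24.0 kcal/mol for the barrier in electronic energy above the reactant at its lowest located minimum at ωB97M-V/def2-TZVP//B3LYP-D3(BJ)/def2-SVP in the gas phase turned out 12.6 kcal/mol too high.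

Now the kinds of energy, one at a time. Zero-point energy is the vibrational energy that a molecule keeps even in its lowest vibrational state. With that term in, the saddle point stands at a barrier that comes to 10.8 kcal/mol above the reactant at its lowest located minimum, in electronic energy with zero-point energy at ωB97M-V/def2-TZVP//B3LYP-D3(BJ)/def2-SVP in the gas phase. Enthalpy comes next, with a barrier that comes to 10.5 kcal/mol above the reactant at its lowest located minimum, in enthalpy at ωB97M-V/def2-TZVP//B3LYP-D3(BJ)/def2-SVP in the gas phase. Going on to free energy brings a barrier that comes to 10.3 kcal/mol above the reactant at its lowest located minimum, in free energy (harmonic, 1 atm) at ωB97M-V/def2-TZVP//B3LYP-D3(BJ)/def2-SVP in the gas phase. Going from electronic energy to free energy (harmonic, 1 atm) at B3LYP-D3(BJ)/def2-SVP in the gas phase lowers the barrier, counted from the reactant at its lowest located minimum, by 1.1 kcal/mol. The treatment of the low modes then brings a barrier that comes to 10.7 kcal/mol above the reactant at its lowest located minimum, in free energy (low modes after Grimme, 1 atm) at ωB97M-V/def2-TZVP//B3LYP-D3(BJ)/def2-SVP in the gas phase. The standard state is the final switch, and the harmonic treatment there stands at a barrier that comes to 10.3 kcal/mol above the reactant at its lowest located minimum, in free energy (harmonic, 1 M) at ωB97M-V/def2-TZVP//B3LYP-D3(BJ)/def2-SVP in the gas phase. The low-mode treatment there has a barrier that comes to 10.7 kcal/mol above the reactant at its lowest located minimum, in free energy (low modes after Grimme, 1 M) at ωB97M-V/def2-TZVP//B3LYP-D3(BJ)/def2-SVP in the gas phase.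

Now where the step leads. The step ends with a reaction energy that comes to 3.7 kcal/mol between the minima at the two ends of the path, in electronic energy at ωB97M-V/def2-TZVP//B3LYP-D3(BJ)/def2-SVP in the gas phase. Counting each end on its own gives a reaction energy that comes to 3.7 kcal/mol between the reactant and the product, each at its lowest located minimum, in electronic energy at ωB97M-V/def2-TZVP//B3LYP-D3(BJ)/def2-SVP in the gas phase. The other level gives a reaction energy that comes to 5.0 kcal/mol between the minima at the two ends of the path, in electronic energy at B3LYP-D3(BJ)/def2-SVP in the gas phase. The blind forecast of -3.0 kcal/mol for the reaction energy in electronic energy between the reactant and the product, each at its lowest located minimum at ωB97M-V/def2-TZVP//B3LYP-D3(BJ)/def2-SVP in the gas phase turned out 6.7 kcal/mol too low.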